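Let us start with what we have on the board: `Br[C:2]#[N+:1][O-:6].C/[CH:9]=[CH:4]/c1cccc(Cl)c1>>C[C@@H:9]1[C:2](Br)=[N:1][O:6][C@H:4]1c1cccc(Cl)c1`. Bromine sits on C2, and C2 is joined to N1, which carries a formal positive charge and is bonded to O6, the atom with the formal negative charge. On the other partner, C9 and C4 are the two alkene carbons. C9 carries a methyl group and a hydrogen, and C4 carries a chlorophenyl ring and a hydrogen. Reading across the arrow, two bonds form, C2-C9 and O6-C4. C9-C4 drops to a single bond, and C2-N1 drops from a triple to a double bond. On the right we find a ring of five atoms, with bromine still on C2 and both substituents still in place.

The step drawn here, read from left to right, is a 1,3-dipolar cycloaddition of a nitrile oxide to an alkene.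

Now let us ask the plain questions. How high is the saddle point between these two ends? When we say "the barrier", which kind of energy do we mean, and from where do we count it?

We need a convention before any height: unless something else is named, an energy here is an electronic energy at ωB97M-V/def2-TZVP on geometries from B3LYP-D3(BJ)/def2-SVP in the gas phase and a barrier is counted from the separated molecules. On that footing, the calculation finds a 9.9 kcal/mol barrier at ωB97M-V/def2-TZVP//B3LYP-D3(BJ)/def2-SVP in the gas phase, in electronic energy, above the separated molecules.

Let us walk along the kinds of energy, keeping the same saddle point and the same separated molecules. Zero-point energy is the vibrational energy that a molecule keeps even in its lowest quantum state. With that term included, we write down a 10.4 kcal/mol barrier at ωB97M-V/def2-TZVP//B3LYP-D3(BJ)/def2-SVP in the gas phase, in electronic energy with zero-point energy, above the separated molecules. Enthalpy comes next, with a 9.7 kcal/mol barrier at ωB97M-V/def2-TZVP//B3LYP-D3(BJ)/def2-SVP in the gas phase, in enthalpy, above the separated molecules. The free energy brings us to a 22.5 kcal/mol barrier at ωB97M-V/def2-TZVP//B3LYP-D3(BJ)/def2-SVP in the gas phase, in free energy (harmonic, 1 atm), above the separated molecules. Giving the low modes their own treatment, we arrive at a 23.0 kcal/mol barrier at ωB97M-V/def2-TZVP//B3LYP-D3(BJ)/def2-SVP in the gas phase, in free energy (low modes after Grimme, 1 atm), above the separated molecules. A change of standard state gives a 20.6 kcal/mol barrier at ωB97M-V/def2-TZVP//B3LYP-D3(BJ)/def2-SVP in the gas phase, in free energy (harmonic, 1 M), above the separated molecules. Keeping that standard state and the low-mode treatment, we have a 21.1 kcal/mol barrier at ωB97M-V/def2-TZVP//B3LYP-D3(BJ)/def2-SVP in the gas phase, in free energy (low modes after Grimme, 1 M), above the separated molecules.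

Now let us move the zero. The two partners also form a complex, and we can start the count there. From that minimum, the calculation gives a 15.7 kcal/mol barrier at ωB97M-V/def2-TZVP//B3LYP-D3(BJ)/def2-SVP in the gas phase, in electronic energy, above the complex of the two partners. The same zero carries an 18.9 kcal/mol barrier at ωB97M-V/def2-TZVP//B3LYP-D3(BJ)/def2-SVP in the gas phase, in free energy (harmonic, 1 atm), above the complex of the two partners. Counted from the complex of the two partners the barrier in electronic energy at B3LYP-D3(BJ)/def2-SVP in the gas phase is 7.5 kcal/mol higher than counted from the separated molecules. Keep basis-set superposition in mind: with a double-zeta basis, partners that sit close use each other's basis functions, so the complex and the saddle point both come out a few kcal/mol too low relative to the separated molecules.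

Let us finish at the far end of the path, with the ring closed. The calculation puts there a -50.7 kcal/mol reaction energy at ωB97M-V/def2-TZVP//B3LYP-D3(BJ)/def2-SVP in the gas phase, in electronic energy, between the minima at the two ends of the path. We also note a -40.6 kcal/mol reaction energy at B3LYP-D3(BJ)/def2-SVP in the gas phase, in electronic energy, between the minima at the two ends of the path.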